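`C1CC1[C:5]#[N+:7][O-:2].C[C:1](C)=[CH2:4]`

Let us draw the ring in which the bonds change: C5, N7, O2, C4 and C1, five reacting atoms at the saddle point. On one side of the board stands `C1CC1[C:5]#[N+:7][O-:2]`, a chain of carbon, nitrogen and oxygen with a cyclopropyl group on C5, a positive formal charge on N7 and a negative one on O2. On the other side stands `C[C:1](C)=[CH2:4]`, where C1 bears two methyl groups and C4 is the methylene end. Two new bonds are needed. C5-C1 forms, and O2-C4 forms. Within the chain, C5-N7 drops to a double bond, and in the alkene C1-C4 drops to a single bond. What we end with is `C[C:1]1(C)[C:5](C2CC2)=[N:7][O:2][CH2:4]1`, where the carbon with the two methyl groups sits next to the carbon that carries the cyclopropyl group.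

Now we need a convention before any energy goes on the board: what follows is electronic energy at B3LYP-D3(BJ)/def2-SVP in the gas phase wherever nothing else is named, with each barrier counted from the separated molecules. The saddle point and the minima on both sides were optimised at that level, and every other level is a single point on those geometries.

Our questions are these. How far does the barrier of this step differ once we leave the geometry's own level? Which way does each change of level go, and by how much?

We take the levels by name, one after another. We begin with the one that keeps the basis set of the geometry: in electronic energy in the gas phase, the change from B3LYP-D3(BJ)/def2-SVP to PBE0-D3(BJ)/def2-SVP//B3LYP-D3(BJ)/def2-SVP moves the barrier, counted from the separated molecules, by 0.4 kcal/mol, which counts as about the same. Next come two levels that share a functional. For the first of these, in electronic energy in the gas phase, the change from B3LYP-D3(BJ)/def2-SVP to M06-2X/6-31G(d)//B3LYP-D3(BJ)/def2-SVP raises the barrier, counted from the separated molecules, by 3.4 kcal/mol. For the second, in electronic energy in the gas phase, the change from B3LYP-D3(BJ)/def2-SVP to M06-2X/6-311+G(d,p)//B3LYP-D3(BJ)/def2-SVP raises the barrier, counted from the separated molecules, by 5.2 kcal/mol. Then the two levels that remain. For one of them, in electronic energy in the gas phase, the change from B3LYP-D3(BJ)/def2-SVP to ωB97X-D/def2-TZVP//B3LYP-D3(BJ)/def2-SVP raises the barrier, counted from the separated molecules, by 6.5 kcal/mol. For the other, in electronic energy in the gas phase, the change from B3LYP-D3(BJ)/def2-SVP to ωB97M-V/def2-TZVP//B3LYP-D3(BJ)/def2-SVP raises the barrier, counted from the separated molecules, by 4.5 kcal/mol.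

With the shifts on the board, we write the barriers themselves beside them, as the calculation has them: on the geometries optimised at B3LYP-D3(BJ)/def2-SVP, the saddle point's and those of the minima on both sides, the barrier in electronic energy above the separated molecules in the gas phase comes to 12.9 kcal/mol at B3LYP-D3(BJ)/def2-SVP, 18.1 kcal/mol at M06-2X/6-311+G(d,p), 16.4 kcal/mol at M06-2X/6-31G(d), 13.3 kcal/mol at PBE0-D3(BJ)/def2-SVP, 17.4 kcal/mol at ωB97M-V/def2-TZVP and 19.4 kcal/mol at ωB97X-D/def2-TZVP.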